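`COC(=O)[CH-:6][S@@+:3](C)[CH2:5]/[CH:1]=[CH:9]/C(F)(F)F`

Question: how high is the barrier of the step below, and how does that value depend on the kind of energy, the level of theory and the medium?

C6 bears the ester group, one hydrogen and a formal negative charge, and it is bonded to S3. S3 bears a methyl group and a formal positive charge, and it is also bonded to the methylene carbon C5. C5 is joined to C1, C1 is double-bonded to C9, and C9 bears the trifluoromethyl group. The step as drawn is `COC(=O)[CH-:6][S@@+:3](C)[CH2:5]/[CH:1]=[CH:9]/C(F)(F)F>>COC(=O)[C@@H:6]([S:3]C)[C@@H:9](C(F)(F)F)[CH:1]=[CH2:5]`. C9-C6 forms and C5-S3 breaks, while C1-C5 rises to a double bond and C9-C1 drops to a single bond. As drawn, from left to right, this step is a [2,3]-sigmatropic rearrangement of an allylic sulfonium or ammonium ylide.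

The forecaster reasoned that ester stabilization of the ylide would raise the barrier because the carbanion would be less nucleophilic. It thought the trifluoromethyl group would make C9 more receptive to attack by C6. The forecaster assumed that sulfur would be a good leaving group. Both groups at the forming bond were expected to add to the barrier. The reaction should release a great deal of energy because a charge-separated ylide would give a neutral sulfide and a carbon-carbon bond stronger than the carbon-sulfur bond lost. The terminal vinyl group and the ester stabilization were expected to reduce that driving force somewhat.

What follows is electronic energy at ωB97M-V/def2-TZVP on geometries from B3LYP-D3(BJ)/def2-SVP in the gas phase, with each barrier counted from the minimum at the reactant end of the path, wherever nothing else is named. The saddle point stands at a barrier of 15.6 kcal/mol above the minimum at the reactant end of the path, in electronic energy at ωB97M-V/def2-TZVP//B3LYP-D3(BJ)/def2-SVP in the gas phase. The blind forecast of 19.0 kcal/mol for the barrier in electronic energy above the minimum at the reactant end of the path at ωB97M-V/def2-TZVP//B3LYP-D3(BJ)/def2-SVP in the gas phase was 3.4 kcal/mol too high.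

Zero-point energy is the vibrational energy that a molecule keeps even in its lowest state. Including it gives a barrier of 14.8 kcal/mol above the minimum at the reactant end of the path, in electronic energy with zero-point energy at ωB97M-V/def2-TZVP//B3LYP-D3(BJ)/def2-SVP in the gas phase. Enthalpy brings a barrier of 14.5 kcal/mol above the minimum at the reactant end of the path, in enthalpy at ωB97M-V/def2-TZVP//B3LYP-D3(BJ)/def2-SVP in the gas phase. At the geometry's own level, at B3LYP-D3(BJ)/def2-SVP in the gas phase, enthalpy in place of electronic energy lowers the barrier, counted from the minimum at the reactant end of the path, by 1.1 kcal/mol. Free energy comes next, with a barrier of 15.7 kcal/mol above the minimum at the reactant end of the path, in free energy (harmonic, 1 atm) at ωB97M-V/def2-TZVP//B3LYP-D3(BJ)/def2-SVP in the gas phase. The Grimme treatment of the low modes gives a barrier of 15.3 kcal/mol above the minimum at the reactant end of the path, in free energy (low modes after Grimme, 1 atm) at ωB97M-V/def2-TZVP//B3LYP-D3(BJ)/def2-SVP in the gas phase. The other standard state has a barrier of 15.7 kcal/mol above the minimum at the reactant end of the path, in free energy (harmonic, 1 M) at ωB97M-V/def2-TZVP//B3LYP-D3(BJ)/def2-SVP in the gas phase. With the low modes treated in the same way, the calculation has a barrier of 15.3 kcal/mol above the minimum at the reactant end of the path, in free energy (low modes after Grimme, 1 M) at ωB97M-V/def2-TZVP//B3LYP-D3(BJ)/def2-SVP in the gas phase.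

The next question is what other levels give on unchanged structures. Keeping the structures of the saddle point and of the minima on both sides as B3LYP-D3(BJ)/def2-SVP gave them, the barrier in electronic energy above the minimum at the reactant end of the path in the gas phase is 5.4 kcal/mol at B3LYP-D3(BJ)/def2-SVP, 14.2 kcal/mol at M06-2X/def2-TZVP, 13.1 kcal/mol at ωB97X-D/6-311+G(d,p) and 15.6 kcal/mol at ωB97M-V/def2-TZVP. Each level can also be set against the one that supplied the geometry. Set against B3LYP-D3(BJ)/def2-SVP, M06-2X/def2-TZVP//B3LYP-D3(BJ)/def2-SVP raises the barrier, counted from the minimum at the reactant end of the path, by 8.8 kcal/mol; both barriers are in electronic energy in the gas phase. Set against B3LYP-D3(BJ)/def2-SVP, ωB97X-D/6-311+G(d,p)//B3LYP-D3(BJ)/def2-SVP raises the barrier, counted from the minimum at the reactant end of the path, by 7.7 kcal/mol; both barriers are in electronic energy in the gas phase.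

The medium comes last. Going from the gas phase to a conductor-like polarizable continuum model of acetonitrile at B3LYP-D3(BJ)/def2-SVP, in electronic energy, raises the barrier, counted from the minimum at the reactant end of the path, by 1.6 kcal/mol. The second acetonitrile model comes next: going from the gas phase to the SMD (solvation model based on density) continuum model of acetonitrile at B3LYP-D3(BJ)/def2-SVP, in electronic energy, raises the barrier, counted from the minimum at the reactant end of the path, by 1.2 kcal/mol. Toluene is the other medium: going from the gas phase to a conductor-like polarizable continuum model of toluene at B3LYP-D3(BJ)/def2-SVP, in electronic energy, moves the barrier, counted from the minimum at the reactant end of the path, by 0.8 kcal/mol: the two values count as about the same. Its second model remains: going from the gas phase to the SMD (solvation model based on density) continuum model of toluene at B3LYP-D3(BJ)/def2-SVP, in electronic energy, moves the barrier, counted from the minimum at the reactant end of the path, by 0.2 kcal/mol: the two values count as about the same.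

What remains is where the step leads. The step has a reaction energy of -34.7 kcal/mol between the minima at the two ends of the path, in electronic energy at ωB97M-V/def2-TZVP//B3LYP-D3(BJ)/def2-SVP in the gas phase. The geometry's own level gives a reaction energy of -37.0 kcal/mol between the minima at the two ends of the path, in electronic energy at B3LYP-D3(BJ)/def2-SVP in the gas phase. The blind forecast of -35.0 kcal/mol for the reaction energy in electronic energy between the minima at the two ends of the path at ωB97M-V/def2-TZVP//B3LYP-D3(BJ)/def2-SVP in the gas phase was 0.3 kcal/mol too low, which counts as a hit.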